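Student: In `O[O:4][CH2:6][CH:3]=[C:9]=[O:1]>>O[O:4][C:9](=[O:1])[CH:3]=[CH2:6]`, how does the hydroperoxy group get from one end of the carbon chain to the other, and what does the journey cost?

Start with what the drawing shows. The reactant `[O:1]=[C:9]=[CH:3][CH2:6][O:4]O` has a chain of three carbons. C6 is a methylene carbon that carries O4, and O4 in turn carries the hydroxyl oxygen of the hydroperoxy group. C3 sits in the middle with one hydrogen. C9 is doubly bonded both to C3 and to the terminal oxygen O1. In the product `[CH2:6]=[CH:3][C:9](=[O:1])[O:4]O` the oxygen O4 is attached to C9, and C6 is a terminal methylene end. So O4-C9 forms and C6-O4 breaks. C3-C9 drops to a single bond, and C6-C3 rises to a double bond. The atoms O4, C6, C3 and C9 make up a ring of four atoms at the transition state.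

A forecaster who saw only the structures reasoned as follows. The forecaster judged C9 to be strongly electrophilic and open to attack by a lone pair on O4. It reasoned that the new bond could use that lone pair while the old bond broke through a different orbital, so that a single continuous event without an intermediate should be possible. The forecaster thought that the neighbouring oxygen-oxygen linkage weakens C6-O4, which should make the hydroperoxy group a reasonable leaving group. It expected the attack on C9 to come first, with C6-O4 expected to lengthen only afterwards. The forecaster assumed that the product is the more stable side, so that the saddle should not be late; it judged that the uneven bond changes would leave the geometry there neither reactant-like nor product-like. For the barrier it guessed a value that should lie below that of a true pericyclic shift.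

Two conventions come next. For the energies, unless something else is named, an energy here is an electronic energy at B3LYP-D3(BJ)/def2-SVP in the gas phase, and a barrier is counted from the minimum at the reactant end of the path. For the bonds, bond orders are Wiberg bond orders in the IAO basis.

Now walk the path from the reactant end and watch the two bonds at O4. On the way up, at 25% of the stretch of the path in which the bonds change the electronic energy at B3LYP-D3(BJ)/def2-SVP in the gas phase is 37.4 kcal/mol above the minimum at the reactant end of the path, with O4-C9 at 1.82 Å (bond order 0.40), C6-O4 at 1.75 Å (0.66). Where is the top? The calculation says that the transition state lies at 31% of the stretch of the path in which the bonds change. The height found there is a barrier of 39.4 kcal/mol in electronic energy above the minimum at the reactant end of the path at B3LYP-D3(BJ)/def2-SVP in the gas phase, and a second treatment on the same geometries gives a barrier of 42.7 kcal/mol in electronic energy above the minimum at the reactant end of the path at ωB97M-V/def2-TZVP//B3LYP-D3(BJ)/def2-SVP in the gas phase. On the height, the blind forecast of 32.0 kcal/mol for the barrier in electronic energy above the minimum at the reactant end of the path at B3LYP-D3(BJ)/def2-SVP in the gas phase came out 7.4 kcal/mol too low. On the place of the saddle, the blind forecast that the transition state would be central holds: judged by how far the bond changes have come, the transition state is central.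

Next look at the far side, where O4 belongs to C9 in the drawing. In the calculation, at 75% of the stretch of the path in which the bonds change the electronic energy at B3LYP-D3(BJ)/def2-SVP in the gas phase is -2.4 kcal/mol above the minimum at the reactant end of the path, with O4-C9 at 1.40 Å (bond order 0.94), C6-O4 at 2.50 Å (0.02). On the course of the path as a whole, the blind forecast that the path would run in one stage holds: the path runs in one stage.

That leaves the sequence of the two bonds at O4. The calculation finds that O4-C9 reaches half of its change at 35% of the stretch of the path in which the bonds change, and that C6-O4 reaches half of its change at 32% of that stretch. On the sequence, the blind forecast that O4-C9 would change before C6-O4 along the path stays open: the calculation does not settle it.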